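The question: for the step `C[C:4]#[N+:3][O-:9].COC(=O)C1=CC(=O)[CH:8]=[CH:5]C1=O>>COC(=O)C1=CC(=O)[C@@H:8]2[C:4](C)=[N:3][O:9][C@@H:5]2C1=O`, how high is the barrier, and what does the transition state look like?

The forecaster could see the structures, the bonds that change, the level and the medium; it could see no number of the calculation. As drawn, from left to right, this step is a 1,3-dipolar cycloaddition of a nitrile oxide to an alkene. Partner A is `C[C:4]#[N+:3][O-:9]`, which bears N3, C4 and O9, and partner B is `COC(=O)C1=CC(=O)[CH:8]=[CH:5]C1=O`, which bears C5 and C8. In partner A a methyl group stands on C4, N3 bears the formal positive charge and O9 the formal negative one. In partner B a six-membered ring carries two carbonyl groups, one next to C8 and one next to C5, and an ester group stands on the other double bond of that ring. Two bonds form, C4-C8 and O9-C5, and they close a five-membered ring of C4, N3, O9, C5 and C8, fused to the six-membered ring. In the same step C8-C5 drops to a single bond and C4-N3 drops from a triple to a double bond.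

The forecaster reasoned that the two carbonyl groups beside C8-C5 would make this double bond electron-poor and a good dipolarophile. It reasoned that partner A would react as a nucleophile through its carbon terminus, probably a mistaken choice of atom, since the nucleophilic end of a nitrile oxide is the oxygen. The forecaster thought that the filled orbital of partner A would interact chiefly with the empty orbital of partner B. The forecaster judged that C5 and C8 would be about equally activated by their neighbouring carbonyl groups. It reasoned that the intrinsic preference it had assumed for partner A would then decide between the two forming bonds. The forecaster expected C4-C8 to be the shorter forming bond at the transition state and O9-C5 the longer one. The forecaster argued that the activation of partner B would keep the barrier above the complex of the two partners down. It reasoned that partner A would sacrifice only its linearity on the way up. Two new sigma bonds, gained for one weak pi bond and part of the pi system of partner A, should make the step quite exothermic. The forecaster concluded that the transition state should lie early on the path.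

Now the calculation, starting with the course of the step. The path has a single stage. At the saddle point the reacting atoms form a ring of five atoms. The optimised structure has C4-C8 measuring 2.15 Å at the transition state; the forecast of 2.15 Å for C4-C8 proved exactly right, which counts as a hit. On the oxygen side the same saddle point has O9-C5 measuring 2.22 Å, and the forecast of 2.40 Å for O9-C5 proved 0.18 Å too long. In the closed ring the path ends with C4-C8 measuring 1.53 Å at the product end of the path and O9-C5 measuring 1.45 Å.

How far have the bonds come at the saddle point? By bond order is meant the Wiberg bond order in the IAO basis, by charge the IAO charge, at B3LYP-D3(BJ)/def2-SVP. The two new bonds carry a bond order of 0.32 for C4-C8 at the transition state and a bond order of 0.26 for O9-C5. Among the bonds present from the start, the computed structure has a bond order of 2.09 for C4-N3, a bond order of 1.49 for C8-C5 and a bond order of 1.39 for N3-O9. C4-C8 stands at 34% of its change in bond order, and O9-C5 stands at 28% of its change in bond order. On average the two forming bonds stand at 31% of their change in bond order. The blind forecast that the transition state would be early holds: this is an early transition state.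

Across the two partners, partner A has given up 0.09 e of charge at the transition state, and partner B has taken up 0.09 e of charge at the transition state. On the frontier orbitals, the gap from the HOMO of partner B to the LUMO of partner A at B3LYP-D3(BJ)/def2-SVP, 8.3 eV, is larger than the gap from the HOMO of partner A to the LUMO of partner B at B3LYP-D3(BJ)/def2-SVP, 3.0 eV.

What remains is the energy of the step. Here the level is ωB97M-V/def2-TZVP//B3LYP-D3(BJ)/def2-SVP in the gas phase, energies are told in electronic energy and a barrier is measured from the complex of the two partners, save where something else is named. Reshaping the partners for the saddle point has its price: the electronic distortion energy of partner B at B3LYP-D3(BJ)/def2-SVP in the gas phase, 4.8 kcal/mol, is smaller than that of partner A, 20.1 kcal/mol. Against this stands an electronic interaction energy of -22.4 kcal/mol between the two distorted partners at the transition state at B3LYP-D3(BJ)/def2-SVP in the gas phase. Between the two ends of the path the calculation arrives at a -34.7 kcal/mol reaction energy at ωB97M-V/def2-TZVP//B3LYP-D3(BJ)/def2-SVP in the gas phase, in electronic energy, between the minima at the two ends of the path.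

Last comes the barrier itself. The barrier in electronic energy above the complex of the two partners in the gas phase, always with the saddle point and the minima on both sides as optimised at B3LYP-D3(BJ)/def2-SVP, comes to 13.6 kcal/mol at B3LYP-D3(BJ)/def2-SVP, 16.7 kcal/mol at M06-2X/6-31G(d), 15.6 kcal/mol at ωB97X-D/def2-SVP, 16.4 kcal/mol at ωB97X-D/def2-TZVP and 15.3 kcal/mol at ωB97M-V/def2-TZVP. The blind forecast of 12.0 kcal/mol for the barrier in electronic energy above the complex of the two partners at ωB97M-V/def2-TZVP//B3LYP-D3(BJ)/def2-SVP in the gas phase proved 3.3 kcal/mol too low.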